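`CCOC[C:6]#[CH:9].C[S:2][OH:5]`

An ethoxymethyl group sits on C6 of the terminal alkyne `CCOC[C:6]#[CH:9]`, and C9 at the other end of the triple bond carries one hydrogen. The second molecule, the sulfenic acid `C[S:2][OH:5]`, has a methyl group on S2 and the hydrogen H5 on O5. On the product side stands one molecule, the vinyl sulfoxide `CCOC/[CH:6]=[CH:9]/[S@:2](C)=[O:5]`. As drawn, from left to right, this step is a syn addition of a sulfenic acid to an alkyne over five centres, giving the vinyl sulfoxide. Two bonds are new in the product: C6-H5 and C9-S2. The O5-H5 bond is gone. The C6-C9 bond, triple in the alkyne, stands as a double bond in the product. The link between sulfur and oxygen, single in the sulfenic acid, is drawn double in the sulfoxide. Across the C6-C9 double bond, H5 and S2 are drawn on the same side, and the ethoxymethyl group lies opposite S2. S2 is drawn as a stereocentre with one defined configuration. The geometries, the harmonic frequencies and the energies all come from one level, B3LYP-D3(BJ)/def2-SVP in the gas phase; in this class two molecules become one; a reaction energy here is the product side's energy less the reactant side's, taken between the separate, relaxed molecules of the two sides; 298.15 K, every species an ideal gas at 1 atm. This step has an electronic reaction energy of -27.7 kcal/mol; in free energy it stands at -12.6 kcal/mol: a correction of +15.1 kcal/mol. The entropy term alone comes to +13.1 kcal/mol: the product is one molecule where two moved and turned freely, and that motion is now vibration; beside the entropy term stands +2.0 kcal/mol of zero-point energy and thermal enthalpy. Over all 22,021 computed steps in which two molecules become one, whatever their class, none larger than 28 non-hydrogen atoms, around a median of +18.1 kcal/mol, four in five of the corrections lie from +16.1 kcal/mol to +19.7 kcal/mol; for a step whose class is not counted, that gives: electronic reaction energy plus 18.1 kcal/mol, margin 2.0 kcal/mol. The margin is too narrow for some kinds of joining, though, whose correction is only about 15 kcal/mol. The 289 steps counted for this class have their median correction at +15.2 kcal/mol, and four in five of the corrections lie between +14.0 kcal/mol and +16.5 kcal/mol; this step's own correction lies inside that range. On a further step of the class the estimate of the reaction energy in free energy is its electronic reaction energy plus 15.2 kcal/mol, give or take 1.3 kcal/mol (how far that range reaches from its median); it is the correction's spread that the margin measures: how accurate the reaction energy is at this level is another matter. On this step the coarser rule gives -9.6 kcal/mol against -12.6 kcal/mol computed: 3.0 kcal/mol apart, outside the coarser rule's margin of 2.0 kcal/mol. Worked with the class's median, -27.7 kcal/mol plus 15.2 kcal/mol comes to -12.5 kcal/mol, 0.1 kcal/mol from the computed -12.6 kcal/mol, inside the class's margin of 1.3 kcal/mol; here the class's rule comes nearer.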